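In `c1cc([C:8]2=[CH:6][CH2:5][CH2:1][CH:10]=[CH:2]2)ccn1.[CH:13]#[CH:4]>>c1cc(-[c:8]2[cH:2][cH:10][cH:1][cH:5][cH:6]2)ccn1.[CH2:13]=[CH2:4]`, the bonds H5-C13 and H1-C4 have to form, and the bonds H5-C5 and C1-H1 have to break. The step drawn here, read from left to right, is a transfer of two hydrogens from a cyclohexadiene to an alkyne, drawn as one step. H5 leaves C5 and H1 leaves C1, two neighbouring carbons of the ring that carries C8, and the two hydrogens arrive on C13 and C4, the two carbons of the alkyne. Each of these carbons bears one hydrogen on the left and two on the right, and the C4-C13 triple bond becomes a double bond. The ring that carries C8 is drawn with two double bonds on the left and as a benzene ring on the right, while the nitrogen-bearing ring stays as drawn. How high is the barrier of this step? From which point is it counted, and what happens to the number when the method or the medium changes?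

What follows is electronic energy at ωB97M-V/def2-TZVP on geometries from B3LYP-D3(BJ)/def2-SVP in the gas phase, with each barrier counted from the separated molecules, wherever nothing else is named. For the saddle point of the step, the calculation finds a barrier that comes to 33.4 kcal/mol in electronic energy above the separated molecules at ωB97M-V/def2-TZVP//B3LYP-D3(BJ)/def2-SVP in the gas phase. The two partners can also form a complex, and that complex offers a second starting point for the count. The same saddle point then has a barrier that comes to 36.4 kcal/mol in electronic energy above the complex of the two partners at ωB97M-V/def2-TZVP//B3LYP-D3(BJ)/def2-SVP in the gas phase. The distance between the two zeros is a number of its own. Counted from the complex of the two partners the barrier in electronic energy at B3LYP-D3(BJ)/def2-SVP in the gas phase is 3.9 kcal/mol higher than counted from the separated molecules. Keep basis-set superposition in mind: with a double-zeta basis, partners that sit close use each other's basis functions, so the complex and the saddle point both come out a few kcal/mol too low relative to the separated molecules.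

The method comes next. What does each one give when the structures stay fixed? With the saddle point and the minima on both sides kept as optimised at B3LYP-D3(BJ)/def2-SVP, the barrier in electronic energy above the separated molecules in the gas phase comes to 22.5 kcal/mol at B3LYP-D3(BJ)/def2-SVP, 19.7 kcal/mol at PBE0-D3(BJ)/def2-SVP, 31.1 kcal/mol at ωB97X-D/6-311+G(d,p), 27.7 kcal/mol at ωB97X-D/def2-SVP and 33.4 kcal/mol at ωB97M-V/def2-TZVP. Three shifts spell out these differences. Here, going from B3LYP-D3(BJ)/def2-SVP to PBE0-D3(BJ)/def2-SVP//B3LYP-D3(BJ)/def2-SVP, in electronic energy in the gas phase, lowers the barrier, counted from the separated molecules, by 2.8 kcal/mol. Next, going from B3LYP-D3(BJ)/def2-SVP to ωB97X-D/def2-SVP//B3LYP-D3(BJ)/def2-SVP, in electronic energy in the gas phase, raises the barrier, counted from the separated molecules, by 5.2 kcal/mol. In the same manner, going from B3LYP-D3(BJ)/def2-SVP to ωB97X-D/6-311+G(d,p)//B3LYP-D3(BJ)/def2-SVP, in electronic energy in the gas phase, raises the barrier, counted from the separated molecules, by 8.6 kcal/mol.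

What does a surrounding continuum do to the barrier? For one model, the barrier, counted from the separated molecules, moves by 0.6 kcal/mol on the way from the gas phase into a conductor-like polarizable continuum model of toluene, at B3LYP-D3(BJ)/def2-SVP, in electronic energy: the two values count as about the same. With a second model, the barrier, counted from the separated molecules, moves by 0.6 kcal/mol on the way from the gas phase into the SMD (solvation model based on density) continuum model of toluene, at B3LYP-D3(BJ)/def2-SVP, in electronic energy: the two values count as about the same. For a third medium, the barrier, counted from the separated molecules, rises by 1.1 kcal/mol on the way from the gas phase into a conductor-like polarizable continuum model of acetonitrile, at B3LYP-D3(BJ)/def2-SVP, in electronic energy.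

Where does the step lead? The step shows a -55.6 kcal/mol reaction energy in electronic energy between the minima at the two ends of the path at B3LYP-D3(BJ)/def2-SVP in the gas phase. The path shows a -50.6 kcal/mol reaction energy in electronic energy between the minima at the two ends of the path at ωB97M-V/def2-TZVP//B3LYP-D3(BJ)/def2-SVP in the gas phase.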